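The forecaster's first thought on seeing this drawing went to the bare carbon at the end of the nitrone: `CC[N+:8](=[CH2:7])[O-:6].C/[CH:4]=[CH:9]\C1OCCO1>>CC[N:8]1[CH2:7][C@@H:4](C)[C@@H:9](C2OCCO2)[O:6]1`. The forecaster mistook the unsubstituted carbon C7 for the nucleophilic end of the dipole, which in a nitrone is the oxygen.

The step drawn here, read from left to right, is a 1,3-dipolar cycloaddition of a nitrone to an alkene. Partner A is `[CH2:7]=[N+:8]([O-:6])CC`, which bears O6, C7 and N8, and partner B is `C/[CH:4]=[CH:9]\C1OCCO1`, which bears C4 and C9.

Take a moment with the labels, because you can read a lot off them. In partner A, C7 is a methylene end joined to N8, and O6 is joined to N8 as well. N8 also carries the ethyl group. In partner B, C4 carries the methyl group and C9 carries the dioxolane ring. Two bonds form, C7-C4 and O6-C9, and the product has a ring of five atoms. C7-N8 drops to a single bond, and so does C4-C9.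

What can you say about the two new bonds with no computer at hand? The forecaster reasoned that the substituents would decide how far each bond had come. It thought that C4 would be the slightly more electron-rich alkene carbon, with only its methyl group to accommodate, but that ranking is probably mistaken, as the methyl tends to enrich the far carbon, C9. It judged that the dioxolane group on C9 would be mildly electron-withdrawing and would get in the way of the incoming oxygen. The forecaster concluded that the carbon-carbon bond would be the more developed of the two at the transition state. The oxygen-carbon bond was expected to trail it. The forecaster guessed a length for each of the two bonds on that footing.

How far along the path would the transition state lie? The forecaster expected both new bonds to be still long and short of their product values. It concluded that the transition state would be central.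

And how high would the climb be? The forecaster assumed that a nitrone and an unactivated alkene would make a moderate electronic demand. It reasoned that the cis arrangement of the two alkene substituents would raise that demand. It argued that the free energy would add a penalty for two molecules losing their translational and rotational freedom as they became one. The forecaster guessed a free-energy barrier from those parts.

Now let the calculation answer, one question at a time. Begin with the saddle point itself, which has a single imaginary frequency of 391i cm-1. The path has a single stage.

How long are the new bonds there? The optimised structure has C7-C4 at 2.12 Å at the transition state. The forecast of 2.18 Å for C7-C4 proved 0.06 Å too long, which counts as a hit. For the second bond, the same structure has O6-C9 at 2.21 Å. The forecast of 2.28 Å for O6-C9 proved 0.07 Å too long, which counts as a hit. For scale, you can set beside these C7-C4 at 1.54 Å at the product end of the path and O6-C9 at 1.44 Å.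

Next you need one definition: by bond order is meant the Wiberg bond order in the IAO basis, by charge the IAO charge, at B3LYP-D3(BJ)/def2-SVP. The forming bonds carry a C7-C4 bond order of 0.41 at the transition state and an O6-C9 bond order of 0.31. Elsewhere in the ring you find a C7-N8 bond order of 1.36, a C4-C9 bond order of 1.50 and an N8-O6 bond order of 1.21. How far have the forming bonds come? C7-C4 has covered 42% of the way to its product bond order, and O6-C9 has covered 33% of the way to its product bond order. The two forming bonds have made 38% of their change in bond order on average. The blind forecast that the transition state would be central does not hold: the transition state is early.

What about the frontier orbitals? Partner A has the HOMO of partner A at -6.1 eV at B3LYP-D3(BJ)/def2-SVP and the LUMO of partner A at -0.7 eV at B3LYP-D3(BJ)/def2-SVP. Partner B has the HOMO of partner B at -6.8 eV at B3LYP-D3(BJ)/def2-SVP and the LUMO of partner B at 0.2 eV at B3LYP-D3(BJ)/def2-SVP. The gap from the HOMO of partner A to the LUMO of partner B at B3LYP-D3(BJ)/def2-SVP, 6.3 eV, and the gap from the HOMO of partner B to the LUMO of partner A at B3LYP-D3(BJ)/def2-SVP, 6.2 eV, are about the same. And what has crossed between the partners? The calculation assigns a net charge of -0.02 e on partner A at the transition state and a net charge of 0.02 e on partner B at the transition state.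

Now for the energies. Energies are given in free energy (low modes after Grimme, 1 M) at ωB97M-V/def2-TZVP//B3LYP-D3(BJ)/def2-SVP in the gas phase and a barrier is counted from the separated molecules, unless something else is named.

What does it cost to bring each partner into its transition-state shape? The electronic distortion energy of partner B at B3LYP-D3(BJ)/def2-SVP in the gas phase, 10.6 kcal/mol, is smaller than that of partner A, 14.3 kcal/mol. Against that cost stands an electronic interaction energy of -21.2 kcal/mol between the two distorted partners at the transition state at B3LYP-D3(BJ)/def2-SVP in the gas phase.

What does the whole step deliver? In the calculation it comes with a reaction energy of -20.0 kcal/mol in free energy (low modes after Grimme, 1 M) between the separate, relaxed molecules of the two sides at ωB97M-V/def2-TZVP//B3LYP-D3(BJ)/def2-SVP in the gas phase.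

That leaves the climb you were asked about. The first figure for it is a barrier of 3.8 kcal/mol in electronic energy above the separated molecules at B3LYP-D3(BJ)/def2-SVP in the gas phase. The second figure, the one to remember, is a barrier of 24.9 kcal/mol in free energy (low modes after Grimme, 1 M) above the separated molecules at ωB97M-V/def2-TZVP//B3LYP-D3(BJ)/def2-SVP in the gas phase. The blind forecast of 26.0 kcal/mol for the barrier in free energy (low modes after Grimme, 1 M) above the separated molecules at ωB97M-V/def2-TZVP//B3LYP-D3(BJ)/def2-SVP in the gas phase proved 1.1 kcal/mol too high, which counts as a hit.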